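The forecaster thought at once of a ring closure at the two ends of a four-carbon chain. I start from the same place. The open chain is `C/[CH:3]=[CH:8]/[CH:2]=[CH:4]/O`. C3 bears the methyl group. C4 bears the hydroxyl group. Between them sit C8 and C2. The product is `C[CH:3]1[CH:4](O)[CH:2]=[CH:8]1`, a ring of four carbons. I commit to the bookkeeping. C4-C3 forms. C4-C2 drops to a single bond. C2-C8 rises to a double bond. C8-C3 drops to a single bond. Four reacting atoms, a ring of four at the saddle point.

Now the reasoning from the structures alone. The forecaster reasoned that the small ring would lie above the open conjugated chain in energy. It reasoned that the climb to closure should then exceed the climb of the reverse opening by roughly that difference. The forecaster judged the reverse opening to be demanding in its own right, so the closure barrier was expected to be greater still. The forecaster thought that the hydroxyl and methyl groups at the chain ends would shift the barrier only slightly. On geometry, the forecaster argued that an energy-consuming step should have a transition state that looks like the ring. It pictured C3 and C4 as already close there, with a partial bond expected between them, still longer than a finished single bond. The forecaster concluded that the saddle point should come late.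

I turn to the calculation and take geometry before energy. How close are the chain ends at the top? The optimised saddle point has a C4-C3 distance of 2.13 Å at the transition state, and the motion across it carries a single imaginary frequency of 471i cm-1. On that distance, the blind forecast of 2.15 Å for C4-C3 at the transition state is 0.02 Å longer than the calculated value and counts as a hit. For scale, the closed ring ends with a C4-C3 distance of 1.58 Å at the product end of the path.

Next question: how is the path built? The path has a single stage. I move on.

Now the height. I need a convention for that: the level is M06-2X/def2-TZVP//B3LYP-D3(BJ)/def2-SVP in the gas phase and the energies are given in electronic energy, unless something else is named; a barrier is counted from the minimum at the reactant end of the path. The closure then shows a barrier in electronic energy above the minimum at the reactant end of the path at M06-2X/def2-TZVP//B3LYP-D3(BJ)/def2-SVP in the gas phase that comes to 38.5 kcal/mol. The blind forecast of 42.0 kcal/mol for the barrier in electronic energy above the minimum at the reactant end of the path at M06-2X/def2-TZVP//B3LYP-D3(BJ)/def2-SVP in the gas phase lies 3.5 kcal/mol over the calculated value. Across the whole step I find a reaction energy in electronic energy between the minima at the two ends of the path at M06-2X/def2-TZVP//B3LYP-D3(BJ)/def2-SVP in the gas phase that comes to 11.9 kcal/mol.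

What remains is where the saddle point lies between chain and ring. Bond orders are my tool for that, and a definition comes with them: by bond order is meant the Wiberg bond order in the IAO basis, by charge the IAO charge, at B3LYP-D3(BJ)/def2-SVP. The new contact shows a bond order of 0.53 for C4-C3 at the transition state. In the calculation, C4-C3 has covered 52% of the way to its product bond order. The two outer bonds of the chain come with a bond order of 1.27 for C4-C2 and a bond order of 1.32 for C8-C3. The middle bond has a bond order of 1.60 for C2-C8. I check the charges on the two ends as well. C4 carries 0.08 e on C4 at the reactant end of the path and 0.09 e on C4 at the transition state. C3 carries -0.13 e on C3 at the reactant end of the path and -0.15 e on C3 at the transition state. As for the position along the path, the blind forecast that the transition state would be late does not hold: the saddle point is central.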